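Start with the groups on and next to the reacting atoms in this step: `CC(=O)[N-:5][N+:6](C)=[CH2:9].c1csc([C:4]#[CH:7])c1>>CC(=O)[N:5]1[N:6](C)[CH2:9][CH:7]=[C:4]1c1cccs1`. As drawn, from left to right, this step is a 1,3-dipolar cycloaddition of an azomethine imine to an alkyne. What is `[CH2:9]=[N+:6](C)[N-:5]C(C)=O`? You can read it as a chain of three atoms: a methylene end, C9, double-bonded to N6, which carries a methyl group and a formal positive charge, and then N5, which carries an acetyl group and a formal negative charge. And `[CH:7]#[C:4]c1cccs1`? It is a thiophene with an ethynyl group on the ring carbon next to sulfur: C4 is the alkyne carbon bonded to that ring, and C7 is the terminal alkyne carbon, carrying one hydrogen. On the right stands one molecule, `CC(=O)[N:5]1[C:4](c2cccs2)=[CH:7][CH2:9][N:6]1C`. Which bonds are new there? You find two: C9-C7 forms between the methylene end and the terminal alkyne carbon, and N5-C4 forms between the acetyl-bearing nitrogen and the alkyne carbon on the thiophene. These two bonds close a five-membered ring of N5, N6, C9, C7 and C4. Which bonds are gone? No pair of atoms bonded on the left stands apart on the right. Instead, C9-N6 drops to a single bond, and C7-C4, a triple bond on the left, is a double bond in the ring. What of the formal charges? The product shows N5 and N6 uncharged.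

Both reaction energies are taken between the separate, relaxed molecules of the two sides, the reactant side's energy being taken off the product side's; everything here is at B3LYP-D3(BJ)/def2-SVP in the gas phase, the geometries and harmonic frequencies too; in this class two molecules become one. The electronic reaction energy of this step, -62.0 kcal/mol, becomes -57.8 kcal/mol with zero-point energy: the correction amounts to +4.2 kcal/mol. Every vibration keeps some energy even at absolute zero, its zero-point energy; one molecule made from two has more vibrations than the two had together. Taking every class together, over 22,029 computed steps in which two molecules become one, none larger than 28 non-hydrogen atoms, the corrections centre on a median of +4.5 kcal/mol, with four in five between +3.4 kcal/mol and +5.6 kcal/mol; for a similar step of a class not counted here: add 4.5 kcal/mol to its electronic reaction energy; margin 1.1 kcal/mol. That count is mostly of cycloadditions, though, and a whole class of any kind can lie outside its margin. Within the class, over 137 counted steps, the correction has its median at +4.4 kcal/mol; +4.0 kcal/mol to +4.7 kcal/mol holds four of five; this step's own correction lies inside that range. The class's rule gives a further step's reaction energy with zero-point energy as its electronic reaction energy plus 4.4 kcal/mol, give or take 0.4 kcal/mol (how far that range reaches from its median); a margin here is on the correction alone, not on the reaction energy's own accuracy. For this step the count of molecules alone leads to -57.5 kcal/mol, the calculation to -57.8 kcal/mol: a gap of 0.3 kcal/mol, inside the count's margin of 1.1 kcal/mol. With the class's median instead, -62.0 kcal/mol plus 4.4 kcal/mol makes -57.6 kcal/mol, 0.2 kcal/mol away from the computed -57.8 kcal/mol, inside the class's margin of 0.4 kcal/mol; the nearer estimate is the class's.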